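Look at the reactant with me, `[H]/N=[C:9](\C)[N:5](N)C[C:1](O)=[O:3]`, and read what sits around the reacting atoms. N5 carries three things: an amino group, a methylene group and the carbon C9. C9 in turn bears a methyl group and is double-bonded to an imine nitrogen with its hydrogen. The methylene group leads to C1, the carbon of a carboxylic acid, which holds a hydroxyl group and the carbonyl oxygen O3.

Now the product, `[H]/N=[C:9](\C)[O:3][C:1]1(O)C[N:5]1N`. What has happened? N5-C1 forms, and with the methylene carbon between them that closes a ring of three atoms in the drawn product. C9-O3 forms, while N5-C9 breaks, so the imine carbon with its methyl group has moved from nitrogen to oxygen. C1-O3 drops to a single bond. C1 keeps its hydroxyl group throughout.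

Which atoms have to meet at the saddle point? C1, O3, C9 and N5: there the reacting atoms form a ring of four atoms.

How high is the barrier of such a step, and how does the product lie against the reactant? Before any energy you need the convention: unless something else is named, an energy here is an electronic energy at B3LYP-D3(BJ)/def2-SVP in the gas phase, and a barrier is counted from the minimum at the reactant end of the path. The saddle point and the minima on both sides were optimised at that level, and every other level named below is a single point on those structures.

With these structures the calculation finds a barrier of 87.8 kcal/mol in electronic energy above the minimum at the reactant end of the path at B3LYP-D3(BJ)/def2-SVP in the gas phase. For the step as a whole it returns a reaction energy in electronic energy between the minima at the two ends of the path at B3LYP-D3(BJ)/def2-SVP in the gas phase that comes to 39.7 kcal/mol.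

What does the dispersion term do to this barrier? You can read that directly, for at B3LYP-D3(BJ)/def2-SVP, in electronic energy, the D3(BJ) dispersion term moves the barrier, counted from the minimum at the reactant end of the path, by 0.2 kcal/mol, which counts as about the same.

What does the number look like at the other levels? Here is the full set: keeping the structures of the saddle point and of the minima on both sides as B3LYP-D3(BJ)/def2-SVP gave them, the barrier in electronic energy above the minimum at the reactant end of the path in the gas phase is 87.8 kcal/mol at B3LYP-D3(BJ)/def2-SVP, 88.0 kcal/mol at B3LYP/def2-SVP, 84.9 kcal/mol at M06-2X/def2-TZVP and 85.2 kcal/mol at ωB97M-V/def2-TZVP.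

Take the two remaining levels one at a time. To begin, set against B3LYP-D3(BJ)/def2-SVP, M06-2X/def2-TZVP//B3LYP-D3(BJ)/def2-SVP lowers the barrier, counted from the minimum at the reactant end of the path, by 2.9 kcal/mol, both in electronic energy in the gas phase. The step itself then has a reaction energy in electronic energy between the minima at the two ends of the path at M06-2X/def2-TZVP//B3LYP-D3(BJ)/def2-SVP in the gas phase that comes to 35.2 kcal/mol.

Then the next one: set against B3LYP-D3(BJ)/def2-SVP, ωB97M-V/def2-TZVP//B3LYP-D3(BJ)/def2-SVP lowers the barrier, counted from the minimum at the reactant end of the path, by 2.5 kcal/mol, both in electronic energy in the gas phase. And the energy of the step? The single points yield a reaction energy in electronic energy between the minima at the two ends of the path at ωB97M-V/def2-TZVP//B3LYP-D3(BJ)/def2-SVP in the gas phase that comes to 37.4 kcal/mol.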